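`C/[N:4]=[C:9](\C)[CH-:6][N+:7]#[C:1]c1cccc(C(F)(F)F)c1`

The bonds that have to be made and reworked run between the atoms C1, N4, N7, C6 and C9: `C/[N:4]=[C:9](\C)[CH-:6][N+:7]#[C:1]c1cccc(C(F)(F)F)c1>>C[n:4]1[c:9](C)[cH:6][n:7][c:1]1-c1cccc(C(F)(F)F)c1`. The step drawn here, read from left to right, is a ring closure of a C-imidoyl nitrile ylide to an imidazole.

The reactant as drawn is an open chain of five heavy atoms, with an aryl ring hanging from one end. At that end stands C1, which carries the aryl group, a benzene ring with a trifluoromethyl group in the meta position. C1 is triple-bonded to N7, and N7 carries the formal positive charge. N7 is bonded to C6, a carbon with one hydrogen and the formal negative charge. C6 is bonded to C9, which carries a methyl group and is double-bonded to N4. N4 closes the chain and carries a methyl group of its own. The two ends of the chain are thus C1 and N4.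

The one new bond in the drawing is C1-N4, and it joins those two ends. No bond is marked as breaking. The other three bonds change their order: C6-C9 rises to a double bond, C9-N4 drops to a single bond, and C1-N7 drops from a triple to a double bond. Neither formal charge remains in the drawing of the product.

That product, `C[c:9]1[cH:6][n:7][c:1](-c2cccc(C(F)(F)F)c2)[n:4]1C`, has a new five-membered ring made of N4, C9, C6, N7 and C1. C1 now bears the aryl group between two ring nitrogens, and N4 is a ring nitrogen bearing its methyl group.

Gas phase, electronic energies, barriers from the reactant at its lowest located minimum; the geometries come from B3LYP-D3(BJ)/def2-SVP. Between B3LYP-D3(BJ)/def2-SVP and B3LYP-D3(BJ)/def2-TZVP this step's barrier moves by +0.1 kcal/mol: from 1.1 kcal/mol to 1.2 kcal/mol. For that change the class's median is +0.4 kcal/mol over 40 steps computed alike; eight of ten lie between -0.1 kcal/mol and +0.7 kcal/mol; this step lies inside that span. Between B3LYP-D3(BJ)/def2-SVP and B3LYP-D3(BJ)/def2-TZVP the class's median move is small, +0.4 kcal/mol: on a next step of this class computed alike it is the allowance that counts: 0.5 kcal/mol around the barrier at B3LYP-D3(BJ)/def2-SVP with the median added, as in eight of ten or more of these steps. For this step too the sum came within the allowance: 1.5 kcal/mol, 0.3 kcal/mol from its barrier at B3LYP-D3(BJ)/def2-TZVP; without the median added the miss is 0.1 kcal/mol; this step is one of the 40 steps counted.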